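Two bonds have to be made in `CC(=O)/[CH:7]=[N+:8](/C)[O-:5].C/[CH:9]=[CH:6]/OC(F)(F)F>>CC(=O)[C@@H:7]1[N:8](C)[O:5][C@@H:6](OC(F)(F)F)[C@@H:9]1C`: C7-C9 and O5-C6. C7-N8 drops to a single bond, and C9-C6 drops to a single bond. On one partner, C7 carries an acetyl group and a hydrogen, N8 carries a methyl group, and O5 is a terminal oxygen; the drawing places a positive charge on N8 and a negative charge on O5. On the other partner, C9 carries a methyl group and C6 carries a trifluoromethoxy group. The three atoms C7, N8 and O5 make up one unit and the two atoms C9 and C6 make up the other, so two new links between their ends close a ring. The ends of the one unit are C7 and O5. As drawn, C9 joins C7 and C6 joins O5, which places the carbon with the methyl group beside the carbon with the acetyl group, and the carbon with the trifluoromethoxy group beside the ring oxygen. The drawn product carries no formal charge. Its ring holds five atoms, C7, N8, O5, C6 and C9, and three of these, C7, C6 and C9, are drawn as stereocentres. As drawn, from left to right, this step is a 1,3-dipolar cycloaddition of a nitrone to an alkene. The transition state in the calculation is exo, with the carbonyl of the acetyl group s-trans to the C7-N8 double bond. Endo and exo go by the alkene's methyl group here, and not by its ether group.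

Energies and bond orders along the path need a common footing. Unless something else is named, barriers are counted from the complex of the two partners and given in electronic energy, in the gas phase, at B3LYP-D3(BJ)/def2-SVP. Bond orders are Wiberg bond orders in the IAO basis. The pairs of atoms to watch are C7 with C9 and O5 with C6, the two contacts that become bonds of the ring. 4% into the stretch of the path in which the bonds change, the electronic energy at B3LYP-D3(BJ)/def2-SVP in the gas phase stands at 8.3 kcal/mol above the complex of the two partners; C7-C9 is 2.76 Å long (bond order 0.05), O5-C6 is 2.49 Å long (0.06).

Where on the path does the transition state lie? The transition state is reached at 49% of the stretch of the path in which the bonds change. The calculation assigns to this saddle point a barrier of 19.4 kcal/mol at B3LYP-D3(BJ)/def2-SVP in the gas phase, in electronic energy, above the complex of the two partners. Beside it stands a barrier of 22.1 kcal/mol at ωB97M-V/def2-TZVP//B3LYP-D3(BJ)/def2-SVP in the gas phase, in electronic energy, above the complex of the two partners. How far have the bond changes come there? Judged by how far the bond changes have come at the transition state, 38% on average (under 40% early, over 60% late), the transition state is early; the per cent of the stretch says where it lies on the way, which is another measure. Which of the two new bonds, C7-C9 or O5-C6, has come further at the transition state? At the transition state, C7-C9 and O5-C6 are about equally far along. And do C7-C9 and O5-C6 change one after the other, or in the same motion? Along the path C7-C9 and O5-C6 change together. At what point of the stretch has each of them made half of its change? C7-C9 has made half of its change by 56% of the stretch of the path in which the bonds change, and O5-C6 has made half of its change by 58% of that stretch. The path runs in one stage.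

Beyond the saddle point, the atoms to look at are once more C7 and C9, then O5 and C6. 98% into the stretch of the path in which the bonds change, the electronic energy at B3LYP-D3(BJ)/def2-SVP in the gas phase stands at 14.5 kcal/mol below the complex of the two partners; C7-C9 is 1.68 Å long (bond order 0.90), O5-C6 is 1.49 Å long (0.93). The point at 98% of that stretch is not the path's end: its energy stands 7.7 kcal/mol above the minimum at the product end of the path. The step has a reaction energy of -22.2 kcal/mol at B3LYP-D3(BJ)/def2-SVP in the gas phase, in electronic energy, between the minima at the two ends of the path.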